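State which bonds the step `C[C@@H:6]([CH3:3])[Se@@:7](c1ccc(C(F)(F)F)cc1)=[O:9]>>C[CH:6]=[CH2:3].FC(F)(F)c1ccc([Se:7][OH:9])cc1` makes and breaks, and what the calculation finds for its two sides.

As drawn, from left to right, this step is a selenoxide syn elimination.

H3-O9 forms, and H3-C3 and C6-Se7 break, all in the same step. C3-C6 rises to a double bond. The left side holds a single neutral molecule, a selenoxide. In it, Se7 carries O9 through a drawn double bond, and it carries C6 and a benzene ring through single bonds. That ring bears a trifluoromethyl group para to Se7. C6 is the central carbon of an isopropyl group: it has one hydrogen and two methyl groups, and C3 is the carbon of one of those methyl groups. The other methyl group has no label. H3 is one of the three hydrogens on C3, and O9 has no hydrogen on this side. Se7 is drawn with a stereo mark here.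

The right side holds two neutral molecules. One is propene, in which C3 is the terminal methylene carbon and C6 is the inner alkene carbon, with the unlabelled methyl group on it. The other is a selenenic acid, drawn with a single bond between selenium and oxygen. There, O9 and H3 make up a hydroxyl group on Se7, and the trifluoromethyl-bearing ring is the second group on Se7. Se7 has no stereo mark on this side.

The class is one in which one molecule becomes two; for both reaction energies the reactant side's energy is taken off the product side's: a difference between the separate, relaxed molecules of the two sides; a single level serves throughout, B3LYP-D3(BJ)/def2-SVP in the gas phase, for geometries and harmonic frequencies too; 298.15 K, every species an ideal gas at 1 atm. The correction of this step is -14.4 kcal/mol: its reaction energy is 3.8 kcal/mol in electronic energy and -10.6 kcal/mol in free energy. By itself the entropy term is -12.7 kcal/mol: each of the two products has translation and rotation of its own, where the one reactant had a single share; the rest of the correction, -1.7 kcal/mol, is zero-point energy and thermal enthalpy. For the 8,144 computed steps of whatever class in which one molecule becomes two, the largest with 24 non-hydrogen atoms, -15.1 kcal/mol is the median correction, and from -17.1 kcal/mol to -13.3 kcal/mol lie four in five; a step of an unknown class can go by this: take 15.1 kcal/mol off its electronic reaction energy, give or take 2.0 kcal/mol. The margin is too narrow for some kinds of splitting, though, which take off about 18 kcal/mol. Set apart as this class, 106 counted steps show a median correction of -15.1 kcal/mol, with -16.4 kcal/mol to -14.1 kcal/mol for four in five; this step's own correction lies inside that range. For a further step of the class: take 15.1 kcal/mol off its electronic reaction energy to obtain the one in free energy; margin 1.3 kcal/mol (how far that range reaches from its median); the two margins come from how far the corrections scatter; the error of the level itself is in neither. For this step the count of molecules alone leads to -11.3 kcal/mol, the calculation to -10.6 kcal/mol: a gap of 0.7 kcal/mol, inside the count's margin of 2.0 kcal/mol. The class's rule on this step: 3.8 kcal/mol less 15.1 kcal/mol gives -11.3 kcal/mol, 0.7 kcal/mol from the computed -10.6 kcal/mol, inside the class's margin of 1.3 kcal/mol; on this step neither rule is the closer.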